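Question: when the diene `ClC1=CC=CC1` meets the aldehyde `C=C(F)C=O`, which bonds does each of the four rival paths make, what do the transition states look like, and what barrier does each path have?

Answer: all four paths share these starting structures and differ in how the two molecules are joined and in the name, endo or exo, that each path carries. With labels, the molecules are `Cl[C:8]1=[CH:3][CH:4]=[CH:1]C1` and `O=C[C:7](F)=[CH2:6]`. In the five-membered ring of the diene, C8 bears the chlorine and C1 stands at the other end of the diene unit, with C3 and C4 between them. In the aldehyde, C7 bears the fluorine and the aldehyde group, and C6 is the methylene end.

Two bonds form on every path, and the ends can pair in two ways. On the ortho paths, C8-C7 and C1-C6 form; on the meta paths, C8-C6 and C1-C7 form. In both pairings C3-C4 rises to a double bond, while C8-C3, C4-C1 and C6-C7 each drop to a single bond. The products are `O=C[C@@]1(F)C[C@@H]2C=C[C@@]1(Cl)C2` for exo ortho, `O=C[C@@]1(F)C[C@@]2(Cl)C=C[C@@H]1C2` for endo meta, `O=C[C@]1(F)C[C@@]2(Cl)C=C[C@@H]1C2` for exo meta and `O=C[C@@]1(F)C[C@H]2C=C[C@]1(Cl)C2` for endo ortho.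

How far has each new bond come at each transition state? What barrier belongs to each path? Can the calculation name one path over the others?

All four transition states have a ring of six reacting atoms, and in each the aldehyde's carbonyl group is s-cis to the reacting C6-C7 double bond. By bond order is meant the Wiberg bond order in the IAO basis, by charge the IAO charge, at B3LYP-D3(BJ)/def2-SVP. The optimised structure on the opening path has C8-C7 at 2.66 Å and C1-C6 at 2.00 Å at the transition state of the exo ortho path. The next one shows C8-C6 at 2.06 Å and C1-C7 at 2.43 Å at the transition state of the endo meta path. The third has C8-C6 at 2.05 Å and C1-C7 at 2.47 Å at the transition state of the exo meta path. The calculation completes the set with C8-C7 at 2.62 Å and C1-C6 at 2.00 Å at the transition state of the endo ortho path.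

Now the heights. Throughout, barriers are counted from the separated molecules; unless something else is named they are given in electronic energy, in the gas phase, at ωB97M-V/def2-TZVP//B3LYP-D3(BJ)/def2-SVP. The calculation comes to a barrier of 13.0 kcal/mol in electronic energy above the separated molecules at ωB97M-V/def2-TZVP//B3LYP-D3(BJ)/def2-SVP in the gas phase on the exo ortho path. For the next pairing it has a barrier of 13.7 kcal/mol in electronic energy above the separated molecules at ωB97M-V/def2-TZVP//B3LYP-D3(BJ)/def2-SVP in the gas phase on the endo meta path. Then comes a barrier of 12.4 kcal/mol in electronic energy above the separated molecules at ωB97M-V/def2-TZVP//B3LYP-D3(BJ)/def2-SVP in the gas phase on the exo meta path. The set is completed by a barrier of 13.2 kcal/mol in electronic energy above the separated molecules at ωB97M-V/def2-TZVP//B3LYP-D3(BJ)/def2-SVP in the gas phase on the endo ortho path. Across the paths the calculation shows a range of 1.3 kcal/mol between the lowest and the highest value of the barrier in electronic energy above the separated molecules at ωB97M-V/def2-TZVP//B3LYP-D3(BJ)/def2-SVP in the gas phase in the series.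

Can a verdict be given? Setting the two exo paths side by side, the barrier in electronic energy above the separated molecules at ωB97M-V/def2-TZVP//B3LYP-D3(BJ)/def2-SVP in the gas phase of the exo ortho path and that of the exo meta path lie 0.6 kcal/mol apart, which counts as about the same. The exo meta path and the exo ortho path lie too close to name a winner.

What sets the transition states apart? Take the new bonds of the ortho pairing: at the transition state of the exo ortho path, C1-C6 is further along than C8-C7, and at the transition state of the endo ortho path, C8-C7 is less advanced than C1-C6. In the meta pairing, at the transition state of the endo meta path, C1-C7 is less advanced than C8-C6, and C8-C6 is further along than C1-C7 at the transition state of the exo meta path. Where do the saddle points stand along the paths? The transition state is early in all four paths. What charge does the chlorine-bearing carbon carry there? In rising order of the charge on C8 at the transition state: the endo ortho path, -0.01 e, and the exo ortho path, -0.01 e, about the same; the endo meta path, 0.02 e, and the exo meta path, 0.02 e, about the same.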